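The ring of six reacting atoms at the saddle point of `[H]/[N:6]=[CH:3]/[C:5](C)=[CH:2]\C.O[CH3:1]>>C[CH:2](/[C:5](C)=[CH:3]\[NH2:6])[CH2:1]O` runs through C1, C2, C5, C3, N6 and H1. One reactant, `[H]/[N:6]=[CH:3]/[C:5](C)=[CH:2]\C`, is an open chain. In it N6 carries a double bond to C3, C3 is joined by a single bond to C5, and C5 carries a double bond to C2. C5 and C2 each bear a methyl group. The other reactant, `[CH3:1]O`, has its hydroxyl group on C1, and H1 is one of the hydrogens on that carbon. Setting the two sides of the arrow against each other, C2-C1 is a new bond and N6-H1 is a new bond, while C1-H1 breaks. N6-C3 drops to a single bond, C5-C3 rises to a double bond, and C2-C5 drops to a single bond. All of this belongs to the same step. In the product, `C/[C:5](=[CH:3]/[NH2:6])[CH:2](C)[CH2:1]O`, N6 bears two hydrogens, the former H1 among them, and C1 with its hydroxyl group now hangs on C2.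

The saddle point and the minima on both sides were optimised at B3LYP-D3(BJ)/def2-SVP in gas phase. Every other level in this discussion is a single point on those geometries. How high is the barrier to this reorganisation of bonds? What does the dispersion term do to that number, and how far does the number differ from level to level? These questions are asked of this one saddle point and of no other.

Barriers are counted from the separated molecules; unless something else is named they are given in electronic energy, in the gas phase, at B3LYP-D3(BJ)/def2-SVP. The dispersion term comes first. At B3LYP-D3(BJ)/def2-SVP, in electronic energy, the D3(BJ) dispersion term lowers the barrier, counted from the separated molecules, by 6.2 kcal/mol. Next comes a single point with another functional and another basis set. In electronic energy in the gas phase, the change from B3LYP-D3(BJ)/def2-SVP to M06-2X/def2-TZVP//B3LYP-D3(BJ)/def2-SVP raises the barrier, counted from the separated molecules, by 9.1 kcal/mol. The next single point keeps that basis set and takes a further functional. In electronic energy in the gas phase, the change from B3LYP-D3(BJ)/def2-SVP to ωB97M-V/def2-TZVP//B3LYP-D3(BJ)/def2-SVP raises the barrier, counted from the separated molecules, by 9.9 kcal/mol.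

With the shifts stated, the barriers themselves remain, in the same order of levels. With the saddle point and the minima on both sides kept as optimised at B3LYP-D3(BJ)/def2-SVP, the barrier in electronic energy above the separated molecules in the gas phase comes to 44.1 kcal/mol at B3LYP-D3(BJ)/def2-SVP, 50.3 kcal/mol at B3LYP/def2-SVP, 53.3 kcal/mol at M06-2X/def2-TZVP and 54.0 kcal/mol at ωB97M-V/def2-TZVP.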